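`O=C/[CH:2]=[CH:1]/[CH:6]=[CH:9]/COC[CH:3]=[CH2:4]`

An aldehyde group sits on C2, at one end of a chain of four carbons, C2, C1, C6 and C9, drawn with double bonds at C1-C2 and C9-C6. C9 carries a methylene group, linked through an ether oxygen to a second methylene group on C3. C3 is doubly bonded to C4, a methylene end.

The reaction as drawn is `O=C/[CH:2]=[CH:1]/[CH:6]=[CH:9]/COC[CH:3]=[CH2:4]>>O=C[C@@H:2]1[CH2:4][C@@H:3]2COC[C@@H:9]2[CH:6]=[CH:1]1`.

The step drawn here, read from left to right, is an intramolecular Diels-Alder reaction.

Two bonds form, C9-C3 and C2-C4. C6-C1 rises to a double bond, and C1-C2, C9-C6 and C3-C4 each drops to a single bond. The product as drawn holds a six-membered carbon ring fused to a five-membered ring that contains the oxygen.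

From these structures the forecaster reasoned that the aldehyde would make C9 the more reactive end of the chain. The forecaster reasoned that the tether would force C9 and C3 close together. C9-C3 should then form first, and C2-C4 should lag behind it. The forecaster expected a single stage, with no separate intermediate needed to close the second bond. It expected a transition state midway between reactant and product. The forecaster reasoned that the plain alkene would be a poor partner for the chain carrying the aldehyde. It thought the tether would cost little, and it set its figure for the barrier accordingly.

Now the path. What follows is electronic energy at B3LYP-D3(BJ)/def2-SVP in the gas phase, with each barrier counted from the minimum at the reactant end of the path, wherever nothing else is named. Along it, charges are IAO charges and bond orders are Wiberg bond orders in the IAO basis.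

The atoms to watch are C9 and C3, then C2 and C4. 4% of the way along the stretch of the path in which the bonds change, the electronic energy at B3LYP-D3(BJ)/def2-SVP in the gas phase lies 8.1 kcal/mol above the minimum at the reactant end of the path; C9-C3 measures 2.64 Å (bond order 0.06), C2-C4 measures 2.68 Å (0.06).

Where does the transition state lie? The transition state is reached at 46% of the stretch of the path in which the bonds change. The blind forecast that the transition state would be central does not hold: at the transition state the two forming bonds stand, on average, at 36% of their change in bond order; under 40% counts as early and over 60% as late, so it is early; the per cent of the stretch measures something else, the place on the way.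

How high is the climb? The calculation gives a barrier of 21.9 kcal/mol at ωB97M-V/def2-TZVP//B3LYP-D3(BJ)/def2-SVP in the gas phase, in electronic energy, above the minimum at the reactant end of the path. The path's own barrier is a barrier of 17.6 kcal/mol at B3LYP-D3(BJ)/def2-SVP in the gas phase, in electronic energy, above the minimum at the reactant end of the path. The blind forecast of 24.0 kcal/mol for the barrier in electronic energy above the minimum at the reactant end of the path at B3LYP-D3(BJ)/def2-SVP in the gas phase came out 6.4 kcal/mol too high.

Do C9-C3 and C2-C4 change one after the other? The blind forecast that C9-C3 would change before C2-C4 along the path does not hold: along the path C9-C3 and C2-C4 change together. At the transition state, C9-C3 and C2-C4 are about equally far along. C9-C3 reaches half of its change at 54% of the stretch of the path in which the bonds change, and C2-C4 reaches half of its change at 55% of that stretch.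

How many stages does the path run in? The blind forecast that the path would run in one stage holds: the path runs in one stage.

Look again at C9-C3 and C2-C4. 98% of the way along the stretch of the path in which the bonds change, the electronic energy at B3LYP-D3(BJ)/def2-SVP in the gas phase lies 20.8 kcal/mol below the minimum at the reactant end of the path; C9-C3 measures 1.65 Å (bond order 0.92), C2-C4 measures 1.68 Å (0.92).

From the point at 98% of that stretch the energy has 12.6 kcal/mol yet to fall to the minimum at the product end of the path. The step comes with a -33.4 kcal/mol reaction energy at B3LYP-D3(BJ)/def2-SVP in the gas phase, in electronic energy, between the minima at the two ends of the path.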